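`[CH3:8][OH:4].C[C@H](c1ccoc1)[CH:3]=[O:1]`

Which of the bonds H8-C3, H4-O1, H8-C8 and O4-H4 have to be made and which broken in `[CH3:8][OH:4].C[C@H](c1ccoc1)[CH:3]=[O:1]>>[CH2:8]=[O:4].C[C@H](c1ccoc1)[CH2:3][OH:1]`?

The step drawn here, read from left to right, is an uncatalysed transfer of two hydrogens from an alcohol to a carbonyl group.

H8 passes from C8 to C3: H8-C8 breaks and H8-C3 forms. H4 passes from O4 to O1: O4-H4 breaks and H4-O1 forms.

What is the alcohol, and what does it become? The alcohol `[CH3:8][OH:4]` is methanol: C8 carries H8 and two further hydrogens, and O4 carries H4. C8-O4 rises to a double bond, and the molecule leaves as formaldehyde, `C=O`.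

What is the carbonyl compound, and what does it become? The aldehyde `C[C@@H]([CH:3]=[O:1])c1ccoc1` has one hydrogen on C3 and a double bond from C3 to O1. C3-O1 drops to a single bond. In the alcohol `C[C@@H]([CH2:3][OH:1])c1ccoc1`, C3 bears the former H8 beside its original hydrogen, and O1 bears the former H4.

What else sits on C3? Its carbon neighbour is a stereocentre bearing a methyl group, a hydrogen and a furan ring. This five-membered ring holds one oxygen and is joined through a ring carbon that has no bond to that oxygen.

The structures are the gas-phase ones throughout, and a solvent model is laid on them in single-point calculations; every barrier is taken from the separated molecules; the barriers told here are electronic energies, all at B3LYP-D3(BJ)/def2-SVP. The barrier of this step is 20.9 kcal/mol in the gas phase, 23.2 kcal/mol in a conductor-like polarizable continuum model of acetonitrile: the change of medium shifts the barrier by +2.3 kcal/mol. Taking the 249 counted steps of the class together, a median shift of +2.4 kcal/mol is found, and a span of +1.7 kcal/mol to +3.0 kcal/mol for eight of ten; this step, itself counted, lies within that span. With a further step of the class in view, its barrier in the gas phase plus 2.4 kcal/mol stands for the one in the conductor-like model of acetonitrile; the margin that goes with the estimate is 0.7 kcal/mol (so far does the span reach from its median); the margin speaks of the shift alone and leaves open whether the continuum model is right. On the present step 20.9 kcal/mol plus 2.4 kcal/mol comes out at 23.3 kcal/mol; the barrier computed in the conductor-like model of acetonitrile is 23.2 kcal/mol; the two lie 0.1 kcal/mol apart, inside the margin; the barrier in the gas phase, left as it is, lies 2.3 kcal/mol from the value computed in the conductor-like model of acetonitrile. This step's gas-phase barrier is better taken from ωB97M-V/def2-TZVP, which on the same geometries gives 29.8 kcal/mol.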